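`C[N:1]=[N+:2]=[N-:6].C/[CH:7]=[CH:4]\C1OCCO1`

Five atoms make up the ring in which the bonds change: N1, N2 and N6 from the azide, C4 and C7 from the alkene. The reaction as drawn is `C[N:1]=[N+:2]=[N-:6].C/[CH:7]=[CH:4]\C1OCCO1>>C[N:1]1[N:2]=[N:6][C@H:7](C)[C@@H:4]1C1OCCO1`. The step drawn here, read from left to right, is a 1,3-dipolar cycloaddition of an azide to an alkene.

The azide is a chain of three nitrogen atoms, N1, N2 and N6. N1 carries a methyl group, N2 bears the formal positive charge and N6 the formal negative charge. In the alkene, C4 and C7 are joined by the double bond, and each holds one hydrogen atom. C7 carries a methyl group, and C4 carries a ring with two oxygen atoms, attached through the carbon atom that stands between those two oxygen atoms. As drawn, these two substituents lie on the same side of the double bond.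

Two new bonds form, N1-C4 and N6-C7. Each joins an end of the azide chain to a carbon atom of the alkene, so the nitrogen atom with the methyl group ends up on the carbon atom with the oxygen ring. C4-C7 drops to a single bond, and N1-N2 drops to a single bond. N2-N6 is drawn double on both sides. No atom leaves and no hydrogen atom moves: every atom of the two reactants stands in the product. The methyl groups and the ring with two oxygen atoms keep all their bonds as drawn. The new ring of the product holds three nitrogen atoms and two carbon atoms, and C4 and C7 are stereocentres in it.

Energies and bond orders now enter the account. Throughout, energies are given in electronic energy at B3LYP-D3(BJ)/def2-SVP in the gas phase and a barrier is counted from the complex of the two partners, unless something else is named. For the bonds, the charges are IAO charges and the bond orders are of Wiberg's kind, in the IAO basis. The path runs in one stage.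

Where on this path does the transition state lie? The transition state lies at 45% of the stretch of the path in which the bonds change. How high does that point stand? The calculation gives a barrier of 18.5 kcal/mol at B3LYP-D3(BJ)/def2-SVP in the gas phase, in electronic energy, above the complex of the two partners. Beside it stands a barrier of 23.1 kcal/mol at ωB97M-V/def2-TZVP//B3LYP-D3(BJ)/def2-SVP in the gas phase, in electronic energy, above the complex of the two partners. How far have the bond changes come there? Judged by how far the bond changes have come at the transition state, 34% on average (under 40% early, over 60% late), the transition state is early; the per cent of the stretch says where it lies on the way, which is another measure.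

The eye goes to N1-C4 and N6-C7: 51% into the stretch of the path in which the bonds change, the electronic energy at B3LYP-D3(BJ)/def2-SVP in the gas phase stands at 18.1 kcal/mol above the complex of the two partners; N1-C4 is 2.11 Å long (bond order 0.38), N6-C7 is 2.05 Å long (0.45). Again the same two bonds, N1-C4 and N6-C7, are the ones to read: 98% into that stretch the energy stands at -12.8 kcal/mol; N1-C4 is 1.61 Å long (bond order 0.89), N6-C7 is 1.55 Å long (0.94). From the point at 98% of that stretch the energy has 12.9 kcal/mol yet to fall to the minimum at the product end of the path. The step has a reaction energy of -25.7 kcal/mol at B3LYP-D3(BJ)/def2-SVP in the gas phase, in electronic energy, between the minima at the two ends of the path.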